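`CC(C)C[CH:3]=[CH2:6].FC(F)(F)[C:9](=[O:4])[O:10][OH:2]>>CC(C)C[C@H:3]1[CH2:6][O:2]1.FC(F)(F)[C:9]([OH:4])=[O:10]`

`N#Cc1ccc([CH:3]=[CH2:6])cc1.FC(F)(F)[C:9](=[O:4])[O:10][OH:2]>>N#Cc1ccc([C@H:3]2[CH2:6][O:2]2)cc1.FC(F)(F)[C:9]([OH:4])=[O:10]`

Each of the two reactions drawn here, read from left to right, is an epoxidation of an alkene by a peracid (the Prilezhaev reaction).

The single change between the two structures is the group on C3: an isobutyl group in the isobutyl member, a 4-cyanophenyl group in the 4-cyanophenyl member. Each alkene is terminal, with a double bond between C3 and C6, and C6 carries two hydrogens in both. In the isobutyl member, C3 is bonded to a methylene carbon, which is joined to a carbon bearing two methyl groups. In the 4-cyanophenyl member, C3 is bonded directly to a benzene ring, and the cyano group stands para to the ring carbon that holds C3. The oxidant in both members is trifluoroperacetic acid. Its C9 bears a trifluoromethyl group, a double bond to O4 and a single bond to O10; O10 is bonded to O2, and O2 carries H2. Across the reaction as drawn, C6-O2 forms, C3-O2 forms and H2-O4 forms, while O2-H2 breaks and O2-O10 breaks. C6-C3 drops to a single bond, C9-O4 drops to a single bond, and O10-C9 rises to a double bond. The changed group therefore sits on an atom that gains a bond, C3, which is also the atom of the new ring that holds it. Each member gives an epoxide, a ring of three atoms with two carbons and one oxygen, and trifluoroacetic acid.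

For either member a barrier is the height above the separated molecules; both kinds of energy are asked on one set of geometries, optimised at B3LYP-D3(BJ)/def2-SVP, with the harmonic frequencies from there; every barrier below is computed at B3LYP-D3(BJ)/def2-SVP in the gas phase; no lower barrier is named where the two lie within 1.0 kcal/mol; the zero-point-corrected energy is the electronic energy plus the zero-point energy of the harmonic vibrations. For the isobutyl member the barrier in electronic energy is 5.2 kcal/mol, for the 4-cyanophenyl member it is 8.1 kcal/mol; between the two lies a gap of 2.9 kcal/mol, the isobutyl member being the lower. The isobutyl member's barrier stands at 5.4 kcal/mol and the 4-cyanophenyl member's at 8.1 kcal/mol in the zero-point-corrected energy: the isobutyl member has the lower one, by 2.7 kcal/mol. The barriers move by +0.2 kcal/mol for the isobutyl member and by 0.0 kcal/mol for the 4-cyanophenyl member between electronic energy and the zero-point-corrected energy; with its sign, as the 4-cyanophenyl member's barrier less the isobutyl member's, the gap reads +2.9 kcal/mol and then +2.7 kcal/mol: a move of 0.2 kcal/mol. With 551 pairs of 404 reactions of this class counted, the median size of a barrier's move is 0.2 kcal/mol, that of a gap's move 0.1 kcal/mol; 0.3 kcal/mol or less holds for eight of ten gaps; 390 of the pairs have a gap that is called in electronic energy: in the zero-point-corrected energy the order is kept in 380 of these, turned round in none and too close to call in 10; this pair is among those counted. For a further pair of this class, take the gap in electronic energy as the estimate of the gap in the zero-point-corrected energy, usually to within 0.3 kcal/mol; against a gap's 0.1 kcal/mol, a barrier's own median move is 0.2 kcal/mol: twice as much or more; these numbers are on the change of the kind of energy alone, not on how true the harmonic treatment is. For this pair the gap's move is 0.2 kcal/mol: within the 0.3 kcal/mol of eight in ten; the order of the two holds, with the isobutyl member the lower in electronic energy as in the zero-point-corrected energy.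

How often such an estimate holds was counted on some computed cases of the class; for further cases it may hold less often.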